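Student: What changes in this step, atom by atom, and what barrier belongs to it?

Tutor: Let us start with the groups that sit on and next to the reacting atoms, as drawn: `C/[N:3]=[C:2](\C1CCC1)[O:7][c:6]1ccccc1>>C[N:3]([C:2](C1CCC1)=[O:7])[c:6]1ccccc1`. The step drawn here, read from left to right, is a Chapman rearrangement. The molecule on the left is an aryl imidate. Look at N3 in it: this nitrogen carries a methyl group and is joined to C2 by a double bond. C2 has two further partners, a cyclobutyl group and O7, which it holds by single bonds. O7 in turn links C2 to C6, and C6 is the phenyl ring's carbon that bears this oxygen. The cyclobutyl group is a four-membered carbon ring, and the phenyl group a six-membered one. Neither ring has a bond on the list of changes, and the methyl group stays as drawn too.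

Now take the changes one at a time. Compare the two sides and find the phenyl ring: on the left it hangs on oxygen, on the right on nitrogen. So C6-O7 breaks, and C6-N3 forms. The phenyl group has passed from O7 to N3, across the chain of three atoms O7, C2 and N3. C2 keeps both of its neighbours in that chain, but the bonds to them change their order: O7-C2 rises to a double bond, and C2-N3 drops to a single bond. The molecule on the right is a tertiary amide, in which N3 now bears three carbons, the methyl carbon, C2 and C6, and O7 is a carbonyl oxygen bonded to C2 alone.

Gas phase, electronic energies, barriers from the reactant at its lowest located minimum; the geometries come from B3LYP-D3(BJ)/def2-SVP. At B3LYP/def2-SVP this step's barrier is 40.1 kcal/mol, at B3LYP-D3(BJ)/def2-SVP 40.3 kcal/mol: a move by +0.2 kcal/mol. Of its class 102 steps are computed alike: for them that move has a median of -0.3 kcal/mol, and eight of ten lie between -1.2 kcal/mol and +0.2 kcal/mol: this step lies at the upper edge of that span. A small median move, -0.3 kcal/mol: on a next step of this class computed alike allow for 0.9 kcal/mol around the barrier at B3LYP/def2-SVP with the median added: so near the sum came to the barrier at B3LYP-D3(BJ)/def2-SVP in eight of ten or more of these steps. On this step itself 40.1 kcal/mol with the median added gives 39.8 kcal/mol, 0.5 kcal/mol from the 40.3 kcal/mol at B3LYP-D3(BJ)/def2-SVP: within that allowance.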